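The labels in `Clc1ccc([C:3]#[N+:8][S-:2])cc1.C[C:1]#[C:7]Br>>C[c:1]1[s:2][n:8][c:3](-c2ccc(Cl)cc2)[c:7]1Br` name the bonds to be made, C3-C7 and S2-C1, and the two triple bonds drawn on the left, C3-N8 and C7-C1, that have to give up bond order. As drawn, from left to right, this step is a 1,3-dipolar cycloaddition of a nitrile sulfide to an alkyne.

No bond breaks outright: C3-N8 and C7-C1 each still join the same two atoms on the right. The nitrile sulfide is a chain of three atoms, C3, N8 and S2. C3 is triple-bonded to N8, and N8 carries a single bond to S2. As drawn, N8 holds the formal positive charge and S2 the formal negative one. C3 bears an aryl ring, a benzene ring with chlorine at the position para to C3. The alkyne is a chain of three carbons, with C1 and C7 as the triple-bonded pair. C1 bears a methyl group and C7 bears a bromine atom. The two ends of the nitrile sulfide, C3 and S2, are the atoms that take on new partners: C3 pairs with C7, and S2 pairs with C1. This pairing places the carbon with the bromine next to the carbon with the aryl ring, and the carbon with the methyl group next to sulfur. The bond between sulfur and nitrogen stands on both sides as drawn. What is new in the product is a five-membered ring, closed through C3-C7 and S2-C1, and the formal charges are gone: S2 now bears C1 beside N8, and C3 now bears C7 beside its aryl ring.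

Electronic energies in the gas phase, barriers from the separated molecules; both levels on geometries from B3LYP-D3(BJ)/def2-SVP. From B3LYP/def2-SVP to B3LYP-D3(BJ)/def2-SVP this step's barrier goes from 18.4 kcal/mol to 9.0 kcal/mol: by -9.4 kcal/mol. For that change the class's median is -8.1 kcal/mol over 298 steps computed alike; eight of ten lie between -10.0 kcal/mol and -6.1 kcal/mol; this step lies inside that span. The barrier at B3LYP/def2-SVP with the class's median added came within 2.0 kcal/mol of the barrier at B3LYP-D3(BJ)/def2-SVP in eight of ten or more of these steps: allow for as much on a next step of the class. For this step too the sum came within the allowance: 10.3 kcal/mol, 1.3 kcal/mol from its barrier at B3LYP-D3(BJ)/def2-SVP.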